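`Clc1cccc(-[c:7]2[n:4][n:1][n:8](-c3ccccc3)[n:2]2)c1`

I start with the ring. Five atoms make it: C7, N4, N1, N8 and N2. C7 carries a chlorophenyl group, with the chlorine meta to the ring. N8 carries a phenyl group. N4, N1 and N2 carry no group. As drawn: `Clc1cccc(-[c:7]2[n:4][n:1][n:8](-c3ccccc3)[n:2]2)c1>>Clc1cccc([C:7]#[N+:2][N-:8]c2ccccc2)c1.[N:4]#[N:1]`. C7-N4 breaks and N8-N1 breaks. N4 and N1 leave as dinitrogen. C7, N2 and N8 stay behind as one chain, with an aryl group at each end.

As drawn, from left to right, this step is a loss of dinitrogen from a 2,5-disubstituted tetrazole to a nitrile imine.

What should this step cost? The forecaster reasoned that the ring must give up its aromatic stabilisation before the new triple bonds are complete. Both aryl groups should help the product dipole more than the reactant. They should trim the barrier somewhat. They should still leave the loss of dinitrogen hard.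

I also want the overall energy. The forecaster reasoned that dinitrogen was very stable. It argued that the ring stabilisation was lost and that the dipole left behind was reactive and high in energy. It concluded that the net change would be uphill.

Now I need numbers. The level is ωB97M-V/def2-TZVP//B3LYP-D3(BJ)/def2-SVP in the gas phase and the energies are given in electronic energy, unless something else is named; a barrier is counted from the reactant at its lowest located minimum.

I take the bare saddle point. The calculation gives a 47.9 kcal/mol barrier in electronic energy above the reactant at its lowest located minimum at ωB97M-V/def2-TZVP//B3LYP-D3(BJ)/def2-SVP in the gas phase. The blind forecast of 42.0 kcal/mol for the barrier in electronic energy above the reactant at its lowest located minimum at ωB97M-V/def2-TZVP//B3LYP-D3(BJ)/def2-SVP in the gas phase lies 5.9 kcal/mol under the calculated value.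

Now I go through the kinds of energy. Zero-point energy comes in, and I have a 44.1 kcal/mol barrier in electronic energy with zero-point energy above the reactant at its lowest located minimum at ωB97M-V/def2-TZVP//B3LYP-D3(BJ)/def2-SVP in the gas phase. Enthalpy is next, with a 44.9 kcal/mol barrier in enthalpy above the reactant at its lowest located minimum at ωB97M-V/def2-TZVP//B3LYP-D3(BJ)/def2-SVP in the gas phase. Then I write down a 43.0 kcal/mol barrier in free energy (harmonic, 1 atm) above the reactant at its lowest located minimum at ωB97M-V/def2-TZVP//B3LYP-D3(BJ)/def2-SVP in the gas phase.

Grimme's treatment of low modes gives each vibration an entropy between that of a harmonic oscillator and that of a free rotor, closer to the rotor the softer the vibration, while zero-point energy and enthalpy stay harmonic. With that treatment I reach a 43.4 kcal/mol barrier in free energy (low modes after Grimme, 1 atm) above the reactant at its lowest located minimum at ωB97M-V/def2-TZVP//B3LYP-D3(BJ)/def2-SVP in the gas phase.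

I switch the standard state and note a 43.0 kcal/mol barrier in free energy (harmonic, 1 M) above the reactant at its lowest located minimum at ωB97M-V/def2-TZVP//B3LYP-D3(BJ)/def2-SVP in the gas phase. Its partner is a 43.4 kcal/mol barrier in free energy (low modes after Grimme, 1 M) above the reactant at its lowest located minimum at ωB97M-V/def2-TZVP//B3LYP-D3(BJ)/def2-SVP in the gas phase.

I keep the geometries and change the level. The barrier in electronic energy above the reactant at its lowest located minimum in the gas phase, always with the saddle point and the minima on both sides as optimised at B3LYP-D3(BJ)/def2-SVP, comes to 39.1 kcal/mol at B3LYP-D3(BJ)/def2-SVP, 45.4 kcal/mol at PBE0-D3(BJ)/def2-TZVP, 50.9 kcal/mol at ωB97X-D/def2-SVP, 47.6 kcal/mol at ωB97X-D/def2-TZVP and 47.9 kcal/mol at ωB97M-V/def2-TZVP. I check each against the level of the geometry. For the first, going from B3LYP-D3(BJ)/def2-SVP to PBE0-D3(BJ)/def2-TZVP//B3LYP-D3(BJ)/def2-SVP, in electronic energy in the gas phase, raises the barrier, counted from the reactant at its lowest located minimum, by 6.3 kcal/mol. For the second, going from B3LYP-D3(BJ)/def2-SVP to ωB97X-D/def2-SVP//B3LYP-D3(BJ)/def2-SVP, in electronic energy in the gas phase, raises the barrier, counted from the reactant at its lowest located minimum, by 11.8 kcal/mol. For the third, going from B3LYP-D3(BJ)/def2-SVP to ωB97X-D/def2-TZVP//B3LYP-D3(BJ)/def2-SVP, in electronic energy in the gas phase, raises the barrier, counted from the reactant at its lowest located minimum, by 8.5 kcal/mol.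

Now I follow the step to its end. The path shows a reaction energy of 22.1 kcal/mol in electronic energy between the minima at the two ends of the path at ωB97M-V/def2-TZVP//B3LYP-D3(BJ)/def2-SVP in the gas phase. I also note a reaction energy of 19.0 kcal/mol in electronic energy between the minima at the two ends of the path at B3LYP-D3(BJ)/def2-SVP in the gas phase. The calculation adds a reaction energy of 24.0 kcal/mol in electronic energy between the separate, relaxed molecules of the two sides at ωB97M-V/def2-TZVP//B3LYP-D3(BJ)/def2-SVP in the gas phase. The blind forecast of 18.0 kcal/mol for the reaction energy in electronic energy between the separate, relaxed molecules of the two sides at ωB97M-V/def2-TZVP//B3LYP-D3(BJ)/def2-SVP in the gas phase lies 6.0 kcal/mol under the calculated value.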